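The bonds that have to be made and broken carry their atom labels in `C1[C@H]2[C@@H:7]([CH:6]=[CH:4]1)[C@H:2]2[CH3:9]>>C1[C@H]([CH:2]=[CH2:9])[CH:7]=[CH:6][CH2:4]1`. This step is classed by the bonds that change in it: a carbon-hydrogen bond forms, a carbon-carbon bond breaks, a carbon-hydrogen bond breaks, two carbon-carbon single bonds become double bonds and a carbon-carbon double bond becomes a single bond; the other members are steps that start from one molecule, taken from two public data sets and computed anew, that share this pattern. Membership goes by the changing bonds and by which of them share an atom, not by what else the molecule bears; the largest member has 10 non-hydrogen atoms.

The reactant `[CH3:9][C@@H:2]1[C@@H:7]2[CH:6]=[CH:4]C[C@H]12` is a bicyclic hydrocarbon. Its five-membered ring consists of C4, C6, C7, an unlabelled methine carbon and an unlabelled methylene carbon. Along the bond between C7 and that methine carbon, this ring is fused to a three-membered ring, and C2 is the third member of the three-membered ring. C4 and C6 are the two carbons of the only double bond, each bearing one hydrogen. C4 is also bonded to the methylene carbon, and C6 is also bonded to C7, which bears one hydrogen. C2 bears one hydrogen and a methyl group, whose carbon is C9 and whose three hydrogens include H9.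

In the step, C9-H9 breaks and C4-H9 forms, which places H9 on C4. C2-C7 breaks, which opens the three-membered ring. C9-C2 rises to a double bond, C6-C7 rises to a double bond, and C4-C6 drops to a single bond. At the saddle point, the reacting atoms C9, H9, C4, C6, C7 and C2 form a ring of six atoms.

New in the product `[CH2:9]=[CH:2][C@@H]1[CH:7]=[CH:6][CH2:4]C1` are a vinyl group, made of C2 and C9, on the unlabelled methine carbon, a ring double bond between C6 and C7, and a methylene carbon at C4 that bears H9.

Both barriers count from the minimum at the reactant end of the path, at B3LYP-D3(BJ)/def2-SVP, with geometries and harmonic frequencies of that level, as an ideal gas at 298.15 K and 1 atm; in this class one molecule passes through the saddle point. From electronic to Gibbs free energy a barrier adds three changes: zero-point energy, thermal enthalpy, and entropy times minus the temperature. In free energy the barrier of this step reads 38.3 kcal/mol, in electronic energy 41.1 kcal/mol: they differ by the correction, -2.8 kcal/mol. -3.9 kcal/mol is the median correction over 41 of the class's steps, and -5.4 kcal/mol to -2.7 kcal/mol holds four in five of them; the step told here lies inside that range. Taking 3.9 kcal/mol off the electronic barrier of each of these steps gave the one in free energy to within 1.5 kcal/mol in at least four cases in five: the margin to keep. Here: 37.2 kcal/mol with the median correction, 38.3 kcal/mol by the calculation: 1.1 kcal/mol apart, inside the margin.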